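Seeing `[C@]([NH+:10]1CCCC1)(C1[C@H](c2ccc(OC)cc2)OCC=1C=C)(OCC(F)(F)F)[O-:9].c1ccc[c:5](=[O:1])[nH:4]1>>C(F)(F)(CO[C@]([OH:9])([N:10]1CCCC1)C1=C(CO[C@H]1c1ccc(cc1)OC)C=C)F.c1[c:5]([n:4]ccc1)[OH:1]`, the forecaster pictured two protons moving between the two molecules. The change drawn is a proton relay by way of 2-pyridone that turns a zwitterionic tetrahedral adduct into the neutral form.

What can be read off the drawing? In the substrate, O9 bears a negative charge and N10 a positive one, and both stand on one carbon. N10 carries H10. The same carbon also bears a trifluoroethoxy group, and it is attached to a five-membered ring that holds one oxygen, a vinyl group and a methoxyphenyl group. In the pyridone, N4 carries H4, and O1 is double-bonded to C5. Two bonds form, O9-H4 and H10-O1. Two bonds break, N10-H10 and N4-H4.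

How high should the barrier be? In the gas phase the forecaster expected the substrate to be a very high-energy form. It thought the trifluoroethoxy group would temper the basicity of O9 slightly. The forecaster reasoned that O9 would remain a strong base. It judged that N10-H10 would be a strongly activated acid. Two short weak contacts should hold the partners together from the outset of the reaction. Little reorganisation of the heavy atoms should be needed. The forecaster expected the barrier to be set mainly by the small motions that compress those contacts.

Where should the two protons stand at the transition state? The forecaster reasoned that O1 would be a poor base while the pyridone ring remained neutral. It argued that H10 could not move far until the ring gained pyridonate character. The forecaster thought that H4 moving to O9 would supply that character. H4 should be largely delivered to O9. H10 should be in flight, with a long contact to O1.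

How high is the barrier in the calculation? The coordinates and energies stem from OrbMol v2, which is a neural network potential. The measure is gas-phase electronic energy, from the path's first minimum; in that minimum the molecules form a single complex. For this step the computation gives a barrier that comes to 5.4 kcal/mol. The blind forecast of 3.0 kcal/mol for the barrier ended up 2.4 kcal/mol too low. The step as drawn has a reaction energy that comes to -3.3 kcal/mol between the path's two minima, the products lying together as one complex. The start is one located arrangement of the partners, in one conformer, which need not be the lowest.

Where does H4 stand? Its bond to N4 breaks and its bond to O9 forms. GFN2-xTB yielded the Wiberg bond orders. The two bonds of H4 show N4-H4 with a bond order of 0.35 at the transition state and O9-H4 with a bond order of 0.51. The bond to N4 spans N4-H4 at 1.05 Å at the path's reactant end and N4-H4 at 1.36 Å at the saddle point. The bond to O9 spans O9-H4 at 0.99 Å at the path's end and O9-H4 at 1.14 Å in the transition structure. The guess of 1.15 Å for O9-H4 ended up 0.01 Å too long.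

And where does H10 stand? Around this proton the optimised structure shows N10-H10 with a bond order of 0.66, H10-O1 with a bond order of 0.22 and O1-C5 with a bond order of 1.38. The bond to N10 spans N10-H10 at 1.04 Å at the reactant end and N10-H10 at 1.12 Å in the transition structure. N4-H4 in the transition structure, 1.36 Å, is longer than N10-H10, 1.12 Å. The new bond on O1 comes to H10-O1 at 0.99 Å at the end of the path. H10-O1 at the saddle, 1.46 Å, is longer than O9-H4, 1.14 Å. The blind guess of 1.40 Å for H10-O1 in the transition state came out 0.06 Å too short. The potential aims to copy ωB97M-V in def2-TZVPD. A correction fitted to DFT on like steps lowered the energy of the saddle point by three tenths of a kcal/mol. Electronic energies hold no zero-point energy, and a hydrogen moves in this step.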